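The ethyl member: `Cl/[CH:7]=[CH:9]/[CH:3]=[CH2:4].CC/[CH:2]=[CH:6]/C=O>>CC[C@H:2]1[C@@H:7](Cl)[CH:9]=[CH:3][CH2:4][C@@H:6]1C=O`

The 2-furyl member: `Cl/[CH:7]=[CH:9]/[CH:3]=[CH2:4].O=C/[CH:6]=[CH:2]/c1ccco1>>O=C[C@@H:6]1[CH2:4][CH:3]=[CH:9][C@@H:7](Cl)[C@H:2]1c1ccco1`

Taken from left to right as drawn, the one reaction is a Diels-Alder reaction and so is the other.

One change separates the two drawings: the ethyl member has an ethyl group on C2, and the 2-furyl member has a 2-furyl group there, attached through the ring carbon next to the furan oxygen. The left-hand side of each reaction holds two separate molecules. One is common to both members: the open chain C4, C3, C9, C7, drawn with double bonds between C4 and C3 and between C9 and C7, with chlorine on C7. The other has a formyl group on C6, a double bond between C6 and C2, and the varied group on C2. The right-hand side of each holds one molecule, with a six-membered carbon ring made of C2, C7, C9, C3, C4 and C6. For both members, C4-C6 forms and C7-C2 forms, and these two new bonds close the ring. C4-C3, C9-C7 and C6-C2 each drop to a single bond, and C3-C9 rises to a double bond. The varied group sits directly on C2 on both sides, so it stands on an atom whose bonds change: on the left at one end of the C6-C2 double bond, on the right on a ring carbon bonded to C7.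

What is compared throughout is the electronic reaction energy in the gas phase; the four numbers rest on the structures optimised at B3LYP-D3(BJ)/def2-SVP; for both members the reaction energy is taken between the separate, relaxed molecules of the two sides, right-hand side less left-hand side; two reaction energies within 1.0 kcal/mol of each other are too close to call; otherwise the more negative one is named as the lower.

At B3LYP-D3(BJ)/def2-SVP, -41.9 kcal/mol is computed as the reaction energy of the ethyl member, -36.4 kcal/mol as that of the 2-furyl member; the two differ by 5.5 kcal/mol, with the ethyl member the lower.

The reaction energies at B3LYP-D3(BJ)/def2-TZVP are -33.0 kcal/mol (the ethyl member) and -27.0 kcal/mol (the 2-furyl member); the two differ by 6.0 kcal/mol, with the ethyl member the lower.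

The 2-furyl member's reaction energy less the ethyl member's equals the energy of an exchange on paper, in which the 2-furyl member's reaction runs forwards and the ethyl member's backwards.

From B3LYP-D3(BJ)/def2-SVP to B3LYP-D3(BJ)/def2-TZVP, +8.9 kcal/mol is the shift of the ethyl member's reaction energy and +9.4 kcal/mol that of the 2-furyl member's: the difference goes from +5.5 kcal/mol to +6.0 kcal/mol, a change of 0.5 kcal/mol.

Within the class (3,580 counted pairs from 3,825 reactions), by size, reaction energies shift by 7.7 kcal/mol in the median and differences change by 0.4 kcal/mol; eight in ten differences change by no more than 0.9 kcal/mol; a lower member is named at B3LYP-D3(BJ)/def2-SVP in 2,304 pairs; at B3LYP-D3(BJ)/def2-TZVP that member stays lower in 2,049, gives way in 27, and the call is too close in 228; this pair was itself counted.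

If the pair is a new one of this class, the difference at B3LYP-D3(BJ)/def2-SVP is kept as the estimate at B3LYP-D3(BJ)/def2-TZVP, with 0.9 kcal/mol either way covering eight cases out of ten; of the 2,304 ranked pairs the ranking survives in 2,049; one reaction energy alone shifts by 7.7 kcal/mol in the median, at least double the 0.4 kcal/mol of a difference; what is measured is the change of level, not the error of either level.

In this pair the difference changes by 0.5 kcal/mol, within the rule's 0.9 kcal/mol; at B3LYP-D3(BJ)/def2-SVP as at B3LYP-D3(BJ)/def2-TZVP, the lower reaction energy belongs to the ethyl member.

How often such an estimate holds was counted on some computed cases of the class; for further cases it may hold less often.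

With the geometries unchanged, a better level, ωB97M-V/def2-TZVP, gives reaction energies of -42.8 kcal/mol for the ethyl member and -39.4 kcal/mol for the 2-furyl member.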